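A: In `CC[C+]([CH:5]=[CH2:4])[C:7](c1ccccc1)=[CH2:6]>>CCC1=[C:7](c2ccccc2)[CH2:6][CH2:4][CH+:5]1`, C4-C6 is the one bond to make, and no bond breaks. C4-C5 drops to a single bond, and C7-C6 drops to a single bond too.

B: What sits on the atoms involved?

A: C4 and C6 are the two methylene ends of the chain. C5 carries one hydrogen and C7 carries the phenyl group. The carbon between C5 and C7 bears the ethyl group and the formal positive charge. In the product that carbon is double-bonded to C7, and the positive charge is drawn on C5. The product as drawn holds a five-membered ring.

A: As drawn, from left to right, this step is a 4 pi electrocyclic ring closure of a pentadienyl cation.

B: Then two unsubstituted ends have to meet, with the phenyl group on an inner carbon. How close are they at the saddle point, and where on the path does that point lie?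

A: The optimised saddle point has a single imaginary frequency of 288i cm-1, and it places C4-C6 at 2.40 Å at the transition state. The finished ring has C4-C6 at 1.53 Å at the product end of the path.

B: How much of the new bond exists at that geometry, and what has become of the two drawn double bonds?

A: The charges are IAO charges and the bond orders are of Wiberg's kind, in the IAO basis, at B3LYP-D3(BJ)/def2-SVP. C4-C6 has made 24% of its change in bond order at the transition state, with a C4-C6 bond order of 0.30. The two drawn double bonds stand with a C4-C5 bond order of 1.52 and a C7-C6 bond order of 1.45. Placing that point on the path, this is an early transition state. The path has a single stage.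

B: Do the two methylene ends change in charge on the way there?

A: The calculation starts with C4 with a charge of -0.14 e at the reactant end of the path and C6 with a charge of -0.16 e. At the saddle point there stand C4 with a charge of -0.15 e at the transition state and C6 with a charge of -0.17 e.

B: Now the energy. How high is the barrier, and how much does it depend on the method?

A: Energies are given in electronic energy at B3LYP-D3(BJ)/def2-TZVP//B3LYP-D3(BJ)/def2-SVP in the gas phase, unless something else is named, and a barrier is counted from the reactant at its lowest located minimum. For the methods compared, on the geometries optimised at B3LYP-D3(BJ)/def2-SVP, the saddle point's and those of the minima on both sides, the barrier in electronic energy above the reactant at its lowest located minimum in the gas phase comes to 3.8 kcal/mol at B3LYP-D3(BJ)/def2-SVP, 4.3 kcal/mol at M06-2X/6-31G(d), 5.1 kcal/mol at ωB97X-D/6-311+G(d,p), 4.9 kcal/mol at ωB97X-D/def2-SVP and 4.0 kcal/mol at B3LYP-D3(BJ)/def2-TZVP.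

B: Does a continuum medium around the cation change the barrier?

A: One computed case is going from the gas phase to the SMD (solvation model based on density) continuum model of acetonitrile at B3LYP-D3(BJ)/def2-SVP, in electronic energy, moves the barrier, counted from the reactant at its lowest located minimum, by 0.4 kcal/mol, which counts as about the same.

B: And where does the step end?

A: The closure ends with a reaction energy of -31.4 kcal/mol in electronic energy between the separate, relaxed molecules of the two sides at B3LYP-D3(BJ)/def2-TZVP//B3LYP-D3(BJ)/def2-SVP in the gas phase.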